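Structures first. On the left I have `C[S:5]CC1OCCO1` and `C=C[CH2:1][Cl:8]`. S5 carries a methyl group and a methylene. That methylene ends in a ring of five atoms, two of them oxygen. C1 is a methylene too, and it carries Cl8 and a vinyl group. On the right stand `C=C[CH2:1][S@@+:5](C)CC1OCCO1` and `[Cl-:8]`. So S5-C1 forms and C1-Cl8 breaks. The left side is neutral. The right side has a positive charge on S5 and a negative charge on Cl8.

As drawn, from left to right, this step is a bimolecular alkylation of a sulfide by an alkyl halide to a sulfonium salt.

What should this cost? The forecaster reasoned that a large, polarizable sulfur would attack a soft carbon well. It expected the ring oxygens to weaken that attack slightly. It reasoned that the vinyl group would lower the barrier against a saturated primary halide. The forecaster thought that chloride would leave readily with help from the polar medium. The forecaster concluded that a sulfide attacking an activated primary chloride should need an ordinary climb.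

And where should the step end? The forecaster argued that making ions from neutral molecules would be costly in the gas phase. It expected the polar medium to recover much of that cost. The forecaster judged that the new sulfur-carbon bond would be weaker than the carbon-chlorine bond lost. It concluded that the products should lie slightly above the reactants.

Now I need an energy. The level is ωB97M-V/def2-TZVP//B3LYP-D3(BJ)/ma-def2-SVP (with p functions on hydrogen) in a conductor-like polarizable continuum model of acetonitrile and the energies are given in electronic energy, unless something else is named; a barrier is counted from the separated molecules; the geometries were optimised in that medium too.

For the climb to the saddle point, the calculation finds a barrier in electronic energy above the separated molecules at ωB97M-V/def2-TZVP//B3LYP-D3(BJ)/ma-def2-SVP (with p functions on hydrogen) in a conductor-like polarizable continuum model of acetonitrile that comes to 19.3 kcal/mol. The blind forecast of 20.0 kcal/mol for the barrier in electronic energy above the separated molecules at ωB97M-V/def2-TZVP//B3LYP-D3(BJ)/ma-def2-SVP (with p functions on hydrogen) in a conductor-like polarizable continuum model of acetonitrile came out 0.7 kcal/mol too high, which counts as a hit.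

I keep the same structures and change the level. On the geometries optimised at B3LYP-D3(BJ)/ma-def2-SVP (with p functions on hydrogen), the saddle point's and those of the minima on both sides, the barrier in electronic energy above the separated molecules in a conductor-like polarizable continuum model of acetonitrile comes to 7.7 kcal/mol at B3LYP-D3(BJ)/ma-def2-SVP (with p functions on hydrogen), 10.8 kcal/mol at B3LYP-D3(BJ)/def2-TZVP, 19.8 kcal/mol at M06-2X/def2-TZVP, 18.5 kcal/mol at ωB97X-D/def2-TZVP and 19.3 kcal/mol at ωB97M-V/def2-TZVP.

Next I stay on the level of the geometry and vary the continuum. I start with the first medium. Going from the gas phase to a conductor-like polarizable continuum model of dichloromethane at B3LYP-D3(BJ)/ma-def2-SVP (with p functions on hydrogen), both on the geometries optimised in a conductor-like polarizable continuum model of acetonitrile, in electronic energy, lowers the barrier, counted from the separated molecules, by 10.9 kcal/mol. I move on to the second. Going from the gas phase to a conductor-like polarizable continuum model of acetonitrile at B3LYP-D3(BJ)/ma-def2-SVP (with p functions on hydrogen), both on the geometries optimised in a conductor-like polarizable continuum model of acetonitrile, in electronic energy, lowers the barrier, counted from the separated molecules, by 12.4 kcal/mol. One medium remains. Going from the gas phase to a conductor-like polarizable continuum model of water at B3LYP-D3(BJ)/ma-def2-SVP (with p functions on hydrogen), both on the geometries optimised in a conductor-like polarizable continuum model of acetonitrile, in electronic energy, lowers the barrier, counted from the separated molecules, by 12.7 kcal/mol.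

Last, I ask where the step leads. The step has a reaction energy of -8.6 kcal/mol in electronic energy between the minima at the two ends of the path at B3LYP-D3(BJ)/ma-def2-SVP (with p functions on hydrogen) in a conductor-like polarizable continuum model of acetonitrile. It also has a reaction energy of -5.0 kcal/mol in electronic energy between the minima at the two ends of the path at ωB97M-V/def2-TZVP//B3LYP-D3(BJ)/ma-def2-SVP (with p functions on hydrogen) in a conductor-like polarizable continuum model of acetonitrile. The step shows a reaction energy of -1.1 kcal/mol in electronic energy between the separate, relaxed molecules of the two sides at ωB97M-V/def2-TZVP//B3LYP-D3(BJ)/ma-def2-SVP (with p functions on hydrogen) in a conductor-like polarizable continuum model of acetonitrile. The blind forecast of 3.0 kcal/mol for the reaction energy in electronic energy between the separate, relaxed molecules of the two sides at ωB97M-V/def2-TZVP//B3LYP-D3(BJ)/ma-def2-SVP (with p functions on hydrogen) in a conductor-like polarizable continuum model of acetonitrile came out 4.1 kcal/mol too high.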